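A: Start with the drawn reactant, `C/[C:1](=[CH:6]\O)[C:5](N)=[O:4]`. C1 carries a methyl group and is joined to two reacting carbons. C6 is doubly bonded to C1 and bears a hydroxyl group and a hydrogen. C5 is the carbonyl carbon of a primary amide, with the amino group on it and O4 as its oxygen.

B: And the product?

A: `C[C:1]1=[C:5](N)[O:4][CH:6]1O`, a ring of four atoms made of C1, C5, O4 and C6. C6-O4 forms. C1-C6 drops to a single bond. C5-C1 rises to a double bond. C5-O4 drops to a single bond. The amino group stays on C5 and the hydroxyl group stays on C6, which is now saturated.

B: What would one make of that from the structures alone?

A: The forecaster reasoned that ring closure gives up the conjugation of the alkene with the amide carbonyl. It reasoned that a strong carbon-oxygen double bond is traded for a single one and that a small ring with an inner double bond is costly to build. The product was therefore expected to lie well above the reactant. The forecaster concluded that the transition state should look like the product and so be late. The polar substituents were expected to take only a small amount off the barrier. With one new bond and no plausible intermediate, the forecaster expected a path in one stage.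

B: Fix the conventions, then walk the path.

A: On energies, unless something else is named, an energy here is an electronic energy at B3LYP-D3(BJ)/def2-SVP in the gas phase, and a barrier is counted from the minimum at the reactant end of the path. On the bonds, by bond order is meant the Wiberg bond order in the IAO basis, by charge the IAO charge.

B: Where do C6 and O4 stand at the start of the stretch?

A: The calculation gives that at 2% of the stretch of the path in which the bonds change the electronic energy at B3LYP-D3(BJ)/def2-SVP in the gas phase is 30.5 kcal/mol above the minimum at the reactant end of the path, with C6-O4 at 2.32 Å (bond order 0.08).

B: Now the top. How high is it, and where?

A: The calculation gives a 45.4 kcal/mol barrier in electronic energy above the minimum at the reactant end of the path at B3LYP-D3(BJ)/def2-SVP in the gas phase. On the same geometries it gives a 44.2 kcal/mol barrier in electronic energy above the minimum at the reactant end of the path at ωB97M-V/def2-TZVP//B3LYP-D3(BJ)/def2-SVP in the gas phase. On the height, the blind forecast of 40.0 kcal/mol for the barrier in electronic energy above the minimum at the reactant end of the path at B3LYP-D3(BJ)/def2-SVP in the gas phase came out 5.4 kcal/mol too low.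

B: And its place among the bond changes?

A: In the calculation, the transition state lies at 56% of the stretch of the path in which the bonds change. On the new bond itself, C6-O4 is half changed at 53% of that stretch. On the position, the blind forecast that the transition state would be late does not hold: judged by how far the bond changes have come, the transition state is central.

B: Look at the same contact at the product end of the stretch.

A: The calculation gives that at 97% of the stretch of the path in which the bonds change the electronic energy at B3LYP-D3(BJ)/def2-SVP in the gas phase is 39.5 kcal/mol above the minimum at the reactant end of the path, with C6-O4 at 1.58 Å (bond order 0.76).

B: Is there any break in the path between those points?

A: On the shape, the blind forecast that the path would run in one stage holds: the path has a single stage.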